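`[Pd+:4](<-[P:1](c1ccccc1)(c1ccccc1)c1ccccc1)(<-[OH:3][B-:2]([c:6]1ccc(F)cc1)(O)O)[c:5]1c2c(ncn1)n(c(=O)[nH]2)-c1cccc(N(C)C)c1`

We begin with what survives the step: on both sides of the arrow the fused heteroaryl group sits on Pd4 through C5, the phosphine sits on Pd4, and O3 links Pd4 to B2. Here is the whole step on the board: `[Pd+:4](<-[P:1](c1ccccc1)(c1ccccc1)c1ccccc1)(<-[OH:3][B-:2]([c:6]1ccc(F)cc1)(O)O)[c:5]1c2c(ncn1)n(c(=O)[nH]2)-c1cccc(N(C)C)c1>>[Pd:4]([c:5]1ncnc2c1[nH]c(n2-c1cccc(N(C)C)c1)=O)(<-[OH:3][B:2](O)O)(<-[P:1](c1ccccc1)(c1ccccc1)c1ccccc1)[c:6]1ccc(F)cc1`. The step is an aryl transfer from boron to palladium (a transmetalation). Reading the left side, we find a formal positive charge on Pd4 and a formal negative charge on B2. The phosphine is triphenylphosphine, bound through P1. B2 carries hydroxyl groups, O3 among them, along with the fluorophenyl ring through C6. At the start C6 is bound to B2 and already reaches the fourth site on Pd4. A neural network potential named OrbMol v2 yielded energies and structures.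

The forecaster saw palladium as a cationic, electrophilic centre, made hungrier by the electron-poor fused heteroaryl group, and saw the boronate already leaning its ipso carbon onto the metal, which left little reorganisation to do. C6 had only to slide from boron to palladium while boron relaxed toward a neutral trigonal acid. The anionic boronate made the C6-B2 bond nucleophilic and the cationic metal pulled on it, which argued for an easy step; the para fluorine was judged to matter little, and the phosphine opposite C6 was thought to add some cost. The product was pictured as a neutral diaryl palladium holding boric acid weakly through O3, with the charge neutralised and a strong metal-aryl bond in place of a weak boron-carbon bond, and the forecaster called the step clearly downhill. The saddle point was placed fairly early to middling, with Pd4-C6 already not far from its final length and C6-B2 only partly stretched.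

This is one step of the cycle, from a complex taken as already formed. We track the bonds in play first, then the atoms that look on. The bond Pd4-C6 is completed, and C6-B2 is lost. Pd4-C6 is 2.12 Å at the top of the barrier, against 2.32 Å in the starting form and 2.04 Å in the final form. The guess for the forming bond at the transition state, 2.25 Å, ended up 0.13 Å too long. C6-B2 goes from 1.65 Å in the starting form to 2.02 Å at the top of the barrier. The guess of 1.90 Å for the breaking bond at the saddle point proved 0.12 Å too short. Boron gets its own line on the board. The sum of the three oxygen-boron-oxygen angles at B2 goes from 329° in the starting form to 344° at the top of the barrier and to 360° in the final form. Next we sketch the neighbours of the metal. At the top of the barrier the four atoms on Pd4 pair off, C6 across from P1 and O3 across from C5. At the top of the barrier the angle P1-Pd4-C6 is 178°, in the final form 173°. In the starting form Pd4-P1 is 2.26 Å, at the top of the barrier 2.32 Å, in the final form 2.38 Å. Pd4-C5 stays at 1.96 Å throughout. The potential was fitted to ωB97M-V with def2-TZVPD. Now we put the geometry aside and write down the energies. Gas-phase electronic energy is meant, measured from the starting minimum. We find a saddle point 11.7 kcal/mol above the start. The barrier belongs to a single starting conformer. For the barrier the forecast came to 9.0 kcal/mol, 2.7 kcal/mol too low. The step ends 6.5 kcal/mol below its start. The guess for end minus start, -17.0 kcal/mol, ended up 10.5 kcal/mol too low. The same profile gives 18.2 kcal/mol for the reverse step.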